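`C[B:3](C)[CH2:9][C:4](c1ccccc1)=[O:2]`

Two methyl groups sit on boron B3 and a phenyl ring sits on the carbonyl carbon C4 in the step `C[B:3](C)[CH2:9][C:4](c1ccccc1)=[O:2]>>C[B:3](C)[O:2][C:4](c1ccccc1)=[CH2:9]`. As drawn, from left to right, this step is a 1,3-shift of boron from carbon to oxygen in an alpha-boryl ketone. The reactant is a single neutral molecule with no formal charge on any atom. B3 has three carbon neighbours: the two methyl carbons and the methylene carbon C9. C9 carries two hydrogens and stands between B3 and C4. C4 bears the phenyl ring, C9 and the oxygen O2, to which it is doubly bonded. O2 has no other neighbour in the reactant. Read along the backbone, the four reacting atoms form an open chain, B3, C9, C4, O2, with boron at one end and oxygen at the other. As drawn, B3 and O2 share no bond, and C9 and C4 lie between them. Four bonds change among these atoms. B3-O2 forms and B3-C9 breaks. C9-C4 rises to a double bond, and C4-O2 drops to a single bond. No hydrogen changes its atom, and neither the methyl groups nor the phenyl ring change their point of attachment. The product, `[CH2:9]=[C:4]([O:2][B:3](C)C)c1ccccc1`, is an isomer of the reactant. New in it are the oxygen-boron single bond and the carbon-carbon double bond: O2 now links C4 to B3, B3 bears O2 and the two methyl groups, and C9 is a terminal methylene carbon doubly bonded to C4. Geometries from B3LYP-D3(BJ)/def2-SVP; on them electronic energies in the gas phase, barriers from the reactant at its lowest located minimum. Between B3LYP/def2-SVP and B3LYP-D3(BJ)/def2-SVP this step's barrier moves by +0.9 kcal/mol: from 8.0 kcal/mol to 8.9 kcal/mol. For that change the class's median is +0.9 kcal/mol over 41 steps computed alike; eight of ten lie between +0.1 kcal/mol and +1.4 kcal/mol; this step lies inside that span. Add the class's median to a barrier at B3LYP/def2-SVP: in eight of ten or more of these steps the sum lay within 0.8 kcal/mol of the barrier at B3LYP-D3(BJ)/def2-SVP; on a next step of the class allow for as much. For this step too the sum came within the allowance: 8.9 kcal/mol, 0.0 kcal/mol from its barrier at B3LYP-D3(BJ)/def2-SVP; taken as it is, the barrier at B3LYP/def2-SVP misses that at B3LYP-D3(BJ)/def2-SVP by 0.9 kcal/mol; this step is one of the 41 steps counted.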